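The reaction as drawn, `C[C@]1(CO)C[C@H:7]2[CH:1]=[CH:4][C@@H:8]1[C:2](=O)[O:6]2>>O=[C:2]=[O:6].C[C@]1(CO)C[CH:7]=[CH:1][CH:4]=[CH:8]1`, has its reacting atoms at the two bridgeheads of a bicyclic lactone: C8 carries the carbonyl carbon C2 and adjoins a quaternary carbon with methyl and hydroxymethyl groups, and C7 carries the ring oxygen O6 and adjoins a methylene group. As drawn, from left to right, this step is a retro-Diels-Alder loss of carbon dioxide from the bicyclic adduct of a 2-pyrone and an alkene. The alkene carbons C1 and C4 link the same two bridgeheads, and the lactone unit of C2 and O6 spans a six-membered carbocycle. Two bonds break, C8-C2 and C7-O6, and both lie between a bridgehead and the lactone unit. That unit leaves as carbon dioxide, `O=[C:2]=[O:6]`: O6-C2 rises to a double bond, and C2 now bears two doubly bonded oxygens. In the carbocycle `C[C@@]1(CO)[CH:8]=[CH:4][CH:1]=[CH:7]C1`, C8-C4 rises to a double bond, C1-C7 rises to a double bond, and C4-C1 drops to a single bond. C7 and C8 each now bear one hydrogen and two ring carbons. B3LYP-D3(BJ)/def2-SVP, gas phase, for energies, geometries and harmonic frequencies alike; in this class one molecule passes through the saddle point, and both barriers count from the reactant at its lowest located minimum. A barrier with zero-point energy is the electronic barrier plus the change in the energy that vibrations retain at absolute zero. On this step a correction of -2.8 kcal/mol links the electronic barrier, 30.5 kcal/mol, to the barrier with zero-point energy, 27.7 kcal/mol. The median of the corrections over 413 counted steps of this class is -2.6 kcal/mol; between -2.7 kcal/mol and -2.4 kcal/mol lie four of five; the step told here lies under that range. Expect a further step's barrier with zero-point energy to be its electronic barrier less 2.6 kcal/mol, with a margin of 0.2 kcal/mol, as in at least four of five counted steps of the class. Here: 27.9 kcal/mol with the median correction, 27.7 kcal/mol by the calculation: 0.2 kcal/mol apart, inside the margin; the margin is the longer of that range's two sides from the median, so a step beyond the end nearer the median can still lie inside it.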